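In `COC(C[C:6]#[CH:4])OC.C[S:9][OH:5]>>COC(C/[CH:6]=[CH:4]/[S@:9](C)=[O:5])OC`, the bonds C6-H5 and C4-S9 have to be made and the bond O5-H5 has to be broken. The step drawn here, read from left to right, is a syn addition of a sulfenic acid to an alkyne over five centres, giving the vinyl sulfoxide. The alkyne is `[CH:4]#[C:6]CC(OC)OC`: C4 is its terminal carbon and bears one hydrogen, and C6, the internal carbon, bears a methylene group, which leads on to a carbon carrying two methoxy groups and one hydrogen. The sulfenic acid is `C[S:9][OH:5]`: S9 bears a methyl group and O5, and O5 bears H5. In the step, H5 passes from O5 to C6, and S9 attaches to C4. In the product `COC(C/[CH:6]=[CH:4]/[S@:9](C)=[O:5])OC`, C6 and C4 are joined by a double bond: C6 bears the former H5 and the methylene group, C4 bears S9 and its original hydrogen, and the methylene group and S9 are drawn trans across that double bond. S9 now carries the methyl group, C4 and O5; O5 is drawn doubly bonded to sulfur and has no hydrogen, and the sulfur is drawn as a stereocentre of one configuration. Both barriers are electronic energies in the gas phase, counted from the separated molecules, on geometries from B3LYP-D3(BJ)/def2-SVP. From B3LYP-D3(BJ)/def2-SVP to B3LYP-D3(BJ)/def2-TZVP this step's barrier goes from 9.1 kcal/mol to 11.3 kcal/mol: by +2.2 kcal/mol. Among the 338 steps of its class computed alike the median move is +1.7 kcal/mol; between +1.2 kcal/mol and +2.8 kcal/mol lie eight of ten: this step lies inside that span. Take what B3LYP-D3(BJ)/def2-SVP gives for the barrier of a next step computed alike, add the class's median, and the result estimates the B3LYP-D3(BJ)/def2-TZVP barrier within an allowance of 1.1 kcal/mol: no fewer than eight of ten counted steps lay within the allowance. With nothing added this step's barriers at B3LYP-D3(BJ)/def2-SVP and at B3LYP-D3(BJ)/def2-TZVP lie 2.2 kcal/mol apart; the sum with the median is 10.8 kcal/mol, 0.5 kcal/mol the distance left: within the allowance. This step is itself among the 338 steps counted.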